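A ring of six reacting atoms at the saddle point is where I begin, so I write the step down: `CO[c:9]1o[cH:3][cH:2][cH:4]1.FC(F)[CH:7]=[O:6]>>CO[C@:9]12O[C@H:3]([CH:2]=[CH:4]1)[O:6][C@H:7]2C(F)F`. I read the ring off the labels. It runs C9, C4, C2, C3, O6, C7 and back to C9.

I check the drawn structures. The first molecule is a five-membered ring with one oxygen, and a methoxy group stands on C9. The second carries a carbon-oxygen double bond, C7-O6, and a difluoromethyl group stands on C7. Two bonds form. C9-C7 closes as a new bond. C3-O6 closes as a new bond. C7-O6 drops to a single bond. C9-C4 drops to a single bond, and so does C2-C3. C4-C2 rises to a double bond. The old ring oxygen stays on C9 and C3, and it bridges them in the product.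

As drawn, from left to right, this step is a hetero-Diels-Alder reaction of a diene with a heterodienophile.

The saddle point in the calculation is exo, with difluoromethyl as the reference group. I fix the geometry now. The saddle point and the minima on both sides were optimised at B3LYP-D3(BJ)/def2-SVP. Every other level is a single point on those structures.

Three questions are open. How high is the barrier at each level? What separates the two sides at each level? How far does each level stand from the geometry's own?

What follows is electronic energy at B3LYP-D3(BJ)/def2-SVP in the gas phase, with each barrier counted from the separated molecules, wherever nothing else is named.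

I begin the barriers with the geometry's own level, which has a barrier that comes to 17.0 kcal/mol in electronic energy above the separated molecules at B3LYP-D3(BJ)/def2-SVP in the gas phase. Next comes a barrier that comes to 20.6 kcal/mol in electronic energy above the separated molecules at M06-2X/def2-TZVP//B3LYP-D3(BJ)/def2-SVP in the gas phase. The third entry is a barrier that comes to 13.6 kcal/mol in electronic energy above the separated molecules at PBE0-D3(BJ)/def2-SVP//B3LYP-D3(BJ)/def2-SVP in the gas phase.

Now the two ends of the step, in the same sequence. The product side begins with a reaction energy of -3.2 kcal/mol in electronic energy between the separate, relaxed molecules of the two sides at B3LYP-D3(BJ)/def2-SVP in the gas phase. Then I write down a reaction energy of -5.1 kcal/mol in electronic energy between the separate, relaxed molecules of the two sides at M06-2X/def2-TZVP//B3LYP-D3(BJ)/def2-SVP in the gas phase. I close this list with a reaction energy of -10.8 kcal/mol in electronic energy between the separate, relaxed molecules of the two sides at PBE0-D3(BJ)/def2-SVP//B3LYP-D3(BJ)/def2-SVP in the gas phase.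

That leaves the barrier shifts, taken in the same sequence. With B3LYP-D3(BJ)/def2-SVP as the reference, M06-2X/def2-TZVP//B3LYP-D3(BJ)/def2-SVP gives a barrier, counted from the separated molecules, that is 3.6 kcal/mol higher, in electronic energy in the gas phase. With B3LYP-D3(BJ)/def2-SVP as the reference, PBE0-D3(BJ)/def2-SVP//B3LYP-D3(BJ)/def2-SVP gives a barrier, counted from the separated molecules, that is 3.4 kcal/mol lower, in electronic energy in the gas phase.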